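At the reactant end of the path stands an intact ester, with every bond as drawn on the left of the step under discussion: `CNC(=O)[CH2:3][CH2:9][O:7][C:6](C)=[O:8]>>CNC(=O)[CH:3]=[CH2:9].C[C:6](=[O:7])[OH:8]`. As drawn, from left to right, this step is an ester pyrolysis (syn elimination of an acid from a carboxylic or carbonic ester). Read from the left, the chain runs from the nitrogen with its methyl group through the amide carbonyl carbon to C3, on to C9, and then to O7, the single-bonded oxygen of the ester group. C6 is the carbon of that ester group; it bears a methyl group, O7 and the carbonyl oxygen O8. H3 is one of the two hydrogens on C3, and C9 is a methylene carbon.

Comparing the two sides of the arrow, the drawing calls for three changes of connection. H3-C3 breaks, C9-O7 breaks, and H3-O8 forms. One molecule becomes two: an amide with a double bond between C3 and C9, and a carboxylic acid in which C6 carries both of the oxygens O7 and O8, with the former H3 now on O8. In the drawing, C3-C9 rises to a double bond, O7-C6 rises to a double bond, and C6-O8 drops to a single bond. In the calculated transition state, the reacting atoms H3, C3, C9, O7, C6 and O8 form a ring of six atoms.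

Two conventions apply to all that comes next. The level is B3LYP-D3(BJ)/def2-SVP in the gas phase and the energies are given in electronic energy, unless something else is named; a barrier is counted from the minimum at the reactant end of the path. The bond orders are of Wiberg's kind, in the IAO basis. The path has a single stage.

Attention goes to H3 between C3 and O8, and to the pair C9 and O7. 6% into the stretch of the path in which the bonds change, the electronic energy at B3LYP-D3(BJ)/def2-SVP in the gas phase stands at 19.1 kcal/mol above the minimum at the reactant end of the path; H3-O8 is 1.79 Å long (bond order 0.05), H3-C3 is 1.09 Å long (0.85), C9-O7 is 1.56 Å long (0.86).

Where does the transition state lie? The transition state lies at 50% of the stretch of the path in which the bonds change. How high does it stand? The calculation finds a barrier in electronic energy above the minimum at the reactant end of the path at B3LYP-D3(BJ)/def2-SVP in the gas phase that comes to 45.8 kcal/mol. Beside that figure stands a barrier in electronic energy above the minimum at the reactant end of the path at ωB97M-V/def2-TZVP//B3LYP-D3(BJ)/def2-SVP in the gas phase that comes to 48.9 kcal/mol.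

How far have the three forming and breaking bonds changed at that point? The three forming and breaking bonds have made 54% of their change in bond order at the transition state, on average: by that measure (under 40% early, over 60% late) it is central; where it lies on the way, in per cent of the stretch, is another measure.

The atoms to look at next are again H3 with O8, and C9 with O7. 75% into the stretch of the path in which the bonds change, the electronic energy at B3LYP-D3(BJ)/def2-SVP in the gas phase stands at 34.5 kcal/mol above the minimum at the reactant end of the path; H3-O8 is 0.99 Å long (bond order 0.72), H3-C3 is 1.74 Å long (0.10), C9-O7 is 2.07 Å long (0.15). At 75% of that stretch the path is not yet at its end: the energy there lies 24.7 kcal/mol above the minimum at the product end of the path. The calculation gives a reaction energy in electronic energy between the minima at the two ends of the path at B3LYP-D3(BJ)/def2-SVP in the gas phase that comes to 9.8 kcal/mol.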